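`O=C1CCC[CH:4]=[C:6]1F.C[C:10](=[O:9])[O:3][OH:8]>>O=C1CCC[C@H:4]2[C@:6]1(F)[O:8]2.C[C:10]([OH:9])=[O:3]`

`O=C1CCC[CH:4]=[C:6]1F.FC(F)(F)[C:10](=[O:9])[O:3][OH:8]>>O=C1CCC[C@@H:4]2[C@@:6]1(F)[O:8]2.FC(F)(F)[C:10]([OH:9])=[O:3]`

Each of the two reactions drawn here, read from left to right, is an epoxidation of an alkene by a peracid (the Prilezhaev reaction).

The methyl member and the trifluoromethyl member start from the same alkene, `O=C1CCC[CH:4]=[C:6]1F`, a six-membered ring ketone with the carbon-carbon double bond C4-C6 in the ring. C6 carries a fluorine atom and is bonded to the ketone carbon; C4 carries a hydrogen atom and is bonded to a ring methylene. The oxidant in each reaction is a peracid, in which C10 is double-bonded to O9 and single-bonded to O3, and O3 carries the chain O8-H8. The bonds that change are the same in both members. O8-O3 and O8-H8 break, while C4-O8 and C6-O8 form. H8-O9 forms. C4-C6 drops to a single bond, O3-C10 rises to a double bond, and C10-O9 drops to a single bond.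

The one group that is changed stands on C10: a methyl group in the methyl member, which makes the oxidant peracetic acid, and a trifluoromethyl group in the trifluoromethyl member, which makes it trifluoroperacetic acid. C10 forms and breaks no bond as drawn, and it lies between this group and O3 and O9, which do. The alkene atoms C4 and C6 are further off.

One product is an epoxide, a three-membered ring of C4, C6 and O8 fused to the six-membered ring, with the fluorine atom on C6 and the ketone intact. The other is a carboxylic acid with the former H8 on O9: acetic acid in the methyl member, trifluoroacetic acid in the trifluoromethyl member.

A barrier means, for both members, the height above the separated molecules; the barriers are given in electronic energy, in the gas phase; at 1.0 kcal/mol or less a gap counts as too close to call; each structure is the one optimised at B3LYP-D3(BJ)/def2-SVP, whatever the level of its energy. At B3LYP-D3(BJ)/def2-SVP the barrier is 13.3 kcal/mol for the methyl member and 7.9 kcal/mol for the trifluoromethyl member; the trifluoromethyl member's is the lower by 5.4 kcal/mol. The methyl member's barrier stands at 26.0 kcal/mol and the trifluoromethyl member's at 20.1 kcal/mol at ωB97M-V/def2-TZVP; the trifluoromethyl member's is the lower by 5.9 kcal/mol. With the change of level the methyl member's barrier moves by +12.7 kcal/mol and the trifluoromethyl member's by +12.2 kcal/mol; the gap between the two, counted as the trifluoromethyl member's barrier less the methyl member's, changes from -5.4 kcal/mol to -5.9 kcal/mol, by 0.5 kcal/mol. For the 474 pairs counted in this class, which 397 reactions make up, by size, the median move is 11.5 kcal/mol for a barrier and 0.7 kcal/mol for a gap, and eight gaps of ten move by 1.3 kcal/mol or less; where the gap is called at B3LYP-D3(BJ)/def2-SVP, in 354 pairs, the order holds at ωB97M-V/def2-TZVP in 334, turns in 2 and is too close to call in 18; this pair is one of those counted. Where a further pair of the class comes in, the estimate of the gap at ωB97M-V/def2-TZVP is the gap at B3LYP-D3(BJ)/def2-SVP, to within 1.3 kcal/mol in eight cases of ten; a single barrier is another matter: its median move, 11.5 kcal/mol, is at least twice the gap's, 0.7 kcal/mol; none of these numbers says how accurate either level is. Here the gap moves by 0.5 kcal/mol, which is within the allowance of 1.3 kcal/mol; the trifluoromethyl member has the lower barrier at B3LYP-D3(BJ)/def2-SVP and at ωB97M-V/def2-TZVP alike: the order holds.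

How often such an estimate holds was counted on some computed cases of the class; for further cases it may hold less often.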